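`C[CH:1]=[O:6].N/[CH:5]=[CH:4]\O`

I start with the atoms as drawn. C1 carries a methyl group and a hydrogen, and it is double-bonded to O6. In the partner, C4 carries a hydroxyl group, C5 carries an amino group, and C4 and C5 share a double bond. I write the step down: `C[CH:1]=[O:6].N/[CH:5]=[CH:4]\O>>C[CH:1]1[O:6][CH:4](O)[CH:5]1N`. Now I read the changes. C1-C5 forms and O6-C4 forms. C4-C5 drops to a single bond. C1-O6 drops to a single bond. The product holds a four-membered ring of C1, O6, C4 and C5, with the methyl group on C1, the hydroxyl group on C4 and the amino group on C5.

At the saddle point the reacting atoms form a ring of four atoms. I pin down the geometry next: the saddle point and the minima on both sides were optimised at B3LYP-D3(BJ)/def2-SVP. Every other level is a single point on those geometries. How high is this saddle point? What does each other level give for it? I settle the convention now. Barriers are counted from the separated molecules; unless something else is named they are given in electronic energy, in the gas phase, at B3LYP-D3(BJ)/def2-SVP. The climb comes out as a 46.7 kcal/mol barrier in electronic energy above the separated molecules at B3LYP-D3(BJ)/def2-SVP in the gas phase.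

I take the levels in order: the dispersion term, then functional and basis set. Next comes the single point with the dispersion term removed. It returns a 51.7 kcal/mol barrier in electronic energy above the separated molecules at B3LYP/def2-SVP//B3LYP-D3(BJ)/def2-SVP in the gas phase. I write the difference down as well: at B3LYP-D3(BJ)/def2-SVP, in electronic energy, the D3(BJ) dispersion term lowers the barrier, counted from the separated molecules, by 5.0 kcal/mol.

Now I change functional and basis set at once. That single point stands at a 46.5 kcal/mol barrier in electronic energy above the separated molecules at ωB97M-V/def2-TZVP//B3LYP-D3(BJ)/def2-SVP in the gas phase. I close with the shift: set against B3LYP-D3(BJ)/def2-SVP, ωB97M-V/def2-TZVP//B3LYP-D3(BJ)/def2-SVP moves the barrier, counted from the separated molecules, by 0.2 kcal/mol, which counts as about the same, both in electronic energy in the gas phase.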